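The forecaster could see the structures, the list of bonds that change, the level, the medium and what was asked of it, and it could see no number of the calculation. As drawn, from left to right, this step is an addition of a singlet carbene to an alkyne (a cyclopropene forms). What can be read from the drawings alone? Partner A is `[Cl:3][C:7][Cl:1]`, which bears Cl1, Cl3 and C7, and partner B is `[CH:6]#[C:4]C(C)C`, which bears C4 and C6. In partner A, C7 carries Cl1 and Cl3 and no further atom. In partner B, C4 and C6 are joined by a triple bond; C4 carries the isopropyl group and C6 carries a hydrogen. The bonds C7-C6 and C7-C4 form in this step, so a ring of three carbons closes, and C6-C4 is drawn as a double bond in the product.

What the drawings leave open is how high the climb to the ring is, how long the two new bonds are at the saddle point, and how that saddle point looks. Those questions need an argument, and the forecaster supplied one.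

The forecaster reasoned that C7 would be strongly electrophilic. The forecaster pictured the filled pi orbital of partner B giving electrons into the empty p orbital on C7. Such an approach should be lopsided, with C7 drawn toward one carbon of the pair. The forecaster argued that the isopropyl group on C4 could stabilise positive charge there. Attack at C6 should therefore leave that charge on C4. The forecaster concluded that C7 would stand clearly closer to C6 than to C4 at the transition state. The forecaster reasoned that the pi system of the triple bond would be stiff and hard to polarise, and it judged that the reactivity of the carbene would pull the other way. The forecaster concluded with a single figure for the barrier above the complex of the two partners. The forecaster expected an early transition state, with both forming bonds still long.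

Each of these claims has to be tested, and before an energy can mean anything its terms must be fixed. Energies are given in electronic energy with zero-point energy at M06-2X/def2-TZVP//B3LYP-D3(BJ)/def2-SVP in the gas phase, unless something else is named, and a barrier is counted from the complex of the two partners. Does anything stand on the way from the complex to the ring? The path runs in one stage. How far down does the path end? The calculation arrives at a reaction energy of -63.9 kcal/mol in electronic energy with zero-point energy between the minima at the two ends of the path at M06-2X/def2-TZVP//B3LYP-D3(BJ)/def2-SVP in the gas phase. And how high is the saddle point between the two ends? Several methods answer this. On the geometries optimised at B3LYP-D3(BJ)/def2-SVP, the saddle point's and those of the minima on both sides, the barrier in electronic energy with zero-point energy above the complex of the two partners in the gas phase comes to 2.9 kcal/mol at B3LYP-D3(BJ)/def2-SVP, 0.8 kcal/mol at B3LYP-D3(BJ)/6-31G(d), 3.7 kcal/mol at M06-2X/6-311+G(d,p), 2.1 kcal/mol at PBE0-D3(BJ)/def2-TZVP and 5.0 kcal/mol at M06-2X/def2-TZVP. The blind forecast of 9.0 kcal/mol for the barrier in electronic energy with zero-point energy above the complex of the two partners at M06-2X/def2-TZVP//B3LYP-D3(BJ)/def2-SVP in the gas phase was 4.0 kcal/mol too high.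

Next comes the geometry of that saddle point. Where does C7 stand with respect to C6? The optimised structure has C7-C6 measuring 2.56 Å at the transition state. The forecast of 2.25 Å for C7-C6 was 0.31 Å too short. And with respect to C4, the carbon with the isopropyl group? Here the structure has C7-C4 measuring 2.17 Å. The forecast of 2.55 Å for C7-C4 was 0.38 Å too long. C7-C6 at the transition state, 2.56 Å, is longer than C7-C4, 2.17 Å. For scale, the ring has C7-C6 measuring 1.45 Å at the product end of the path and C7-C4 measuring 1.46 Å.

What has each partner paid to reach this geometry? The electronic distortion energy of partner A at B3LYP-D3(BJ)/def2-SVP in the gas phase, 0.5 kcal/mol, is smaller than that of partner B, 2.7 kcal/mol. What do the two distorted partners feel from each other? The calculation finds an electronic interaction energy of -5.4 kcal/mol between the two distorted partners at the transition state at B3LYP-D3(BJ)/def2-SVP in the gas phase. The orbitals offer one more thing to check: which filled orbital stands nearest to which empty one? The gap from the HOMO of partner A to the LUMO of partner B at B3LYP-D3(BJ)/def2-SVP, 8.1 eV, is larger than the gap from the HOMO of partner B to the LUMO of partner A at B3LYP-D3(BJ)/def2-SVP, 3.9 eV.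

The remaining question is how far the bonds have come, and lengths alone leave it open. The charges are IAO charges and the bond orders are of Wiberg's kind, in the IAO basis, at B3LYP-D3(BJ)/def2-SVP. The bond order of C7-C6 at the transition state, 0.27, and that of C7-C4, 0.27, are about the same. And the bond between the two carbons of partner B? The saddle point has a C6-C4 bond order of 2.58 at the transition state. C7-C6 has covered 24% of the way to its product bond order, and C7-C4 has covered 25% of the way to its product bond order. At the transition state, C7-C4 and C7-C6 are about equally far along. The calculation assigns this structure a synchronicity of 0.97 at the transition state. On average the two forming bonds stand at 24% of their change in bond order at the transition state. The blind forecast that the transition state would be early holds: the transition state is early.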